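I start with the drawing. `O=[N+]([O-])[C:1]1=[CH:7]CCC1.C1CC1[C:3](=[O:5])[O:2][OH:4]>>O=[N+]([O-])[C@@:1]12CCC[C@@H:7]1[O:4]2.C1CC1[C:3]([OH:5])=[O:2]`

The nitro group sits on C1. C1 is double-bonded to C7, and C7 carries one hydrogen. Both atoms belong to a five-membered ring. In the other molecule, O4 carries H4 and is bonded to O2. O2 sits on C3, C3 is double-bonded to O5, and C3 bears a cyclopropyl ring.

Now I list the changes. O4-O2 breaks. O4-H4 breaks. C1-O4 forms and C7-O4 forms, so both new carbon-oxygen bonds go to the same oxygen. In the drawn product, C1, C7 and O4 make a three-membered ring, and the nitro group stays on C1. C1-C7 drops to a single bond. H4-O5 forms, C3-O5 drops to a single bond, and O2-C3 rises to a double bond. That settles the bonds.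

The step drawn here, read from left to right, is an epoxidation of an alkene by a peracid (the Prilezhaev reaction).

The saddle point and the minima on both sides were optimised at B3LYP-D3(BJ)/def2-SVP. Every other level here is a single point on those geometries. I cannot read an energy off the drawing. How high is the barrier? What does each change of level do to it? The setting, unless another is named: electronic energy, B3LYP-D3(BJ)/def2-SVP, the gas phase; a barrier is measured from the separated molecules.

I take the shifts now. I begin with the level that differs from the geometry's own in basis set alone. From B3LYP-D3(BJ)/def2-SVP to B3LYP-D3(BJ)/6-31G(d)//B3LYP-D3(BJ)/def2-SVP the barrier, counted from the separated molecules, moves by 0.8 kcal/mol, which counts as about the same; both barriers are in electronic energy in the gas phase.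

Next I take another functional on that same basis set. From B3LYP-D3(BJ)/def2-SVP to M06-2X/6-31G(d)//B3LYP-D3(BJ)/def2-SVP the barrier, counted from the separated molecules, rises by 14.3 kcal/mol; both barriers are in electronic energy in the gas phase.

I give that functional one more basis set. From B3LYP-D3(BJ)/def2-SVP to M06-2X/def2-TZVP//B3LYP-D3(BJ)/def2-SVP the barrier, counted from the separated molecules, rises by 17.1 kcal/mol; both barriers are in electronic energy in the gas phase.

Two further functionals remain, each with a basis set of its own. From B3LYP-D3(BJ)/def2-SVP to ωB97M-V/def2-TZVP//B3LYP-D3(BJ)/def2-SVP the barrier, counted from the separated molecules, rises by 12.9 kcal/mol; both barriers are in electronic energy in the gas phase. I write down the final one. From B3LYP-D3(BJ)/def2-SVP to ωB97X-D/6-311+G(d,p)//B3LYP-D3(BJ)/def2-SVP the barrier, counted from the separated molecules, rises by 10.0 kcal/mol; both barriers are in electronic energy in the gas phase.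

Those are shifts. What are the barriers themselves, taken in the same order? On the geometries optimised at B3LYP-D3(BJ)/def2-SVP, the saddle point's and those of the minima on both sides, the barrier in electronic energy above the separated molecules in the gas phase comes to 13.6 kcal/mol at B3LYP-D3(BJ)/def2-SVP, 12.8 kcal/mol at B3LYP-D3(BJ)/6-31G(d), 27.9 kcal/mol at M06-2X/6-31G(d), 30.7 kcal/mol at M06-2X/def2-TZVP, 26.5 kcal/mol at ωB97M-V/def2-TZVP and 23.6 kcal/mol at ωB97X-D/6-311+G(d,p).

Now the far end of the step. What does each level give for the reaction energy? I start with a -49.4 kcal/mol reaction energy between the separate, relaxed molecules of the two sides, in electronic energy at B3LYP-D3(BJ)/def2-SVP in the gas phase. Then comes a -46.6 kcal/mol reaction energy between the separate, relaxed molecules of the two sides, in electronic energy at B3LYP-D3(BJ)/6-31G(d)//B3LYP-D3(BJ)/def2-SVP in the gas phase. Next stands a -55.3 kcal/mol reaction energy between the separate, relaxed molecules of the two sides, in electronic energy at M06-2X/6-31G(d)//B3LYP-D3(BJ)/def2-SVP in the gas phase. I note a -54.5 kcal/mol reaction energy between the separate, relaxed molecules of the two sides, in electronic energy at M06-2X/def2-TZVP//B3LYP-D3(BJ)/def2-SVP in the gas phase. Then I write down a -51.8 kcal/mol reaction energy between the separate, relaxed molecules of the two sides, in electronic energy at ωB97M-V/def2-TZVP//B3LYP-D3(BJ)/def2-SVP in the gas phase. The final entry is a -53.3 kcal/mol reaction energy between the separate, relaxed molecules of the two sides, in electronic energy at ωB97X-D/6-311+G(d,p)//B3LYP-D3(BJ)/def2-SVP in the gas phase.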